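`COC(=O)[C:7](C)=[N+:5]=[N-:3].C[C:9](C)=[S:6]`

Take the ring in which the bonds change, the ring of five atoms that C7, N5, N3, C9 and S6 form at the saddle point of `COC(=O)[C:7](C)=[N+:5]=[N-:3].C[C:9](C)=[S:6]>>COC(=O)[C@@:7]1(C)[N:5]=[N:3][C:9](C)(C)[S:6]1`. As drawn, from left to right, this step is a 1,3-dipolar cycloaddition of a diazo compound to a thiocarbonyl group. What does each molecule bring to that ring? The diazo compound brings a chain of three atoms, C7, N5 and N3. You find a methyl group and a methyl ester group on C7, a double bond from C7 to N5, the formal plus charge on N5, and the formal minus charge on N3 at the end of the chain. The other molecule is a thioketone: C9 carries two methyl groups and is double-bonded to S6. Which bonds change? Two bonds form, C7-S6 and N3-C9, and each joins an end of the chain to an atom of the thiocarbonyl group. C7-N5 drops to a single bond, and S6-C9 drops to a single bond. And what is new in the product? A ring has closed: C7 now bears S6 beside its ester and methyl groups and is a stereocentre as drawn, C9 bears N3 beside its two methyl groups, and N5 and N3 carry no formal charge. In this class two molecules meet at the saddle point; its barriers here are measured from the separated molecules, at B3LYP-D3(BJ)/def2-SVP, on that level's own geometries and harmonic frequencies, each gas ideal at 1 atm, 298.15 K. The Gibbs free energy of activation is the electronic barrier plus the changes in zero-point energy and thermal enthalpy, plus the entropy term, which is minus the temperature times the change in entropy. A correction of +15.0 kcal/mol leads from this step's barrier of 3.0 kcal/mol in electronic energy to 18.0 kcal/mol in free energy. Two molecules become one unit at the saddle point, so free motion turns into vibration: the entropy term alone comes to +14.4 kcal/mol. Over 44 counted steps of the class: a median correction of +14.4 kcal/mol, +13.7 kcal/mol to +14.9 kcal/mol for four in five; this step's correction lies over that range. Adding 14.4 kcal/mol to the electronic barrier of each of these steps gave the one in free energy to within 0.7 kcal/mol in at least four cases in five: the margin to keep. Here: 3.0 kcal/mol plus 14.4 kcal/mol makes 17.4 kcal/mol, against 18.0 kcal/mol computed: 0.6 kcal/mol apart, inside the margin; the margin is the longer of that range's two sides from the median, so a step beyond the end nearer the median can still lie inside it.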